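Question: when `C[CH:9]=[O:4]` and `[CH:8]#[C:6]N` close to the ring of `CC1C=C(N)O1`, how high is the barrier, how long are the two new bonds at the transition state, and where on the path does that transition state lie?

The forecaster could see the drawn structures, the list of bonds that change, the level and the medium; it saw none of the calculated numbers. The structures say this much. The aldehyde carries a methyl group on its carbonyl carbon C9, and O4 is the carbonyl oxygen. The alkyne has a terminal carbon C8 and a carbon C6 that bears the amino group. C9-C8 forms and O4-C6 forms, and the product holds a ring of four atoms. Partner A is `C[CH:9]=[O:4]`, which bears O4 and C9, and partner B is `[CH:8]#[C:6]N`, which bears C6 and C8.

The forecaster reasoned that an evenly timed four-centre closure should be disfavoured, so that the two new bonds would stand at very different stages at the transition state. It reasoned that the lone pair of the amino group would push electrons toward C8 and that C6 could then carry positive charge. The carbonyl carbon C9 was thought to be the electrophilic end, with the methyl group expected to damp this only slightly. The forecaster concluded that C8 would attack C9 first, while O4 would gather negative charge and would swing toward C6 only afterwards. From this one would expect a moderately short C9-C8 contact and a still long O4-C6 contact. For the barrier, the forecaster argued that the strong donor should bring it below that of a plain alkyne, yet that ring closure and charge separation without a surrounding medium should keep it from being small. The forecaster judged that a leading bond partly made and a second bond not yet started would place the transition state in the central range.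

Now the calculation, beginning with geometry. The optimised saddle point has C9-C8 at 1.65 Å at the transition state. The forecast of 2.02 Å for C9-C8 is 0.37 Å longer than the calculated value. Across the ring of four reacting atoms it has O4-C6 at 2.33 Å. For this second contact, the forecast of 2.60 Å for O4-C6 is 0.27 Å longer than the calculated value.

The energy needs its convention: the level is ωB97M-V/def2-TZVP//B3LYP-D3(BJ)/def2-SVP in the gas phase and the energies are given in electronic energy, unless something else is named; a barrier is counted from the complex of the two partners. The climb comes out as a barrier in electronic energy above the complex of the two partners at ωB97M-V/def2-TZVP//B3LYP-D3(BJ)/def2-SVP in the gas phase that comes to 38.5 kcal/mol. On the height, the blind forecast of 21.0 kcal/mol for the barrier in electronic energy above the complex of the two partners at ωB97M-V/def2-TZVP//B3LYP-D3(BJ)/def2-SVP in the gas phase lies 17.5 kcal/mol under the calculated value.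

The remaining question is how far the bonds have come; here charges are IAO charges and bond orders are Wiberg bond orders in the IAO basis, at B3LYP-D3(BJ)/def2-SVP. At the saddle point, C9-C8 stands at 72% of its change in bond order at the transition state, and O4-C6 stands at 8% of its change in bond order. The two forming bonds have made 40% of their change in bond order on average. As to the position on the path, the blind forecast that the transition state would be central does not hold: this is an early transition state.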